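`CC(C)/[CH:9]=[S+:6]/[O-:7].C/[CH:5]=[CH:4]/C>>CC(C)[C@@H:9]1[S:6][O:7][C@H:4](C)[C@H:5]1C`

`CC(C)/[CH:9]=[S+:6]/[O-:7].C/[CH:5]=[CH:4]/C(F)(F)F>>CC(C)[C@@H:9]1[S:6][O:7][C@H:4](C(F)(F)F)[C@H:5]1C`

The two reactions drawn here belong to one class: read from left to right, each is a 1,3-dipolar cycloaddition of a sulfine (a thiocarbonyl oxide) to an alkene.

What stays the same in the methyl member and the trifluoromethyl member is the sulfine: an isopropyl group and a hydrogen on C9, C9 double-bonded to S6, and O7 on S6, with a formal positive charge on S6 and a formal negative charge on O7. The alkene partner in each carries a methyl group on C5 and a hydrogen on each of C5 and C4. The bond changes are common to both. A new bond forms between C9 and C5, and a new bond forms between O7 and C4; C9-S6 drops to a single bond, and C5-C4 drops to a single bond. No bond breaks in the drawing, and S6-O7 is drawn single on both sides. The one group that differs is the substituent on C4: a methyl group in the methyl member, a trifluoromethyl group in the trifluoromethyl member. It sits directly on C4, an atom that gains a bond, to O7. Each product is a saturated five-membered ring of C9, S6, O7, C4 and C5, with sulfur and oxygen adjacent and both formal charges gone; it keeps the isopropyl group on C9, the methyl group on C5 and the varied group on C4.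

Electronic energy and the gas phase hold for every barrier here; a gap is called only where it is larger than 1.0 kcal/mol; one set of geometries, from B3LYP-D3(BJ)/def2-SVP, serves both levels; the zero of both barriers is the separated molecules. At B3LYP/def2-SVP one finds a barrier of 19.2 kcal/mol for the methyl member and of 21.0 kcal/mol for the trifluoromethyl member: the two lie 1.8 kcal/mol apart, and the methyl member has the lower barrier. The methyl member's barrier stands at 8.7 kcal/mol and the trifluoromethyl member's at 10.5 kcal/mol at B3LYP-D3(BJ)/def2-SVP; the gap is 1.8 kcal/mol, and the lower barrier is the methyl member's. From B3LYP/def2-SVP to B3LYP-D3(BJ)/def2-SVP the methyl member's barrier moves by -10.5 kcal/mol and the trifluoromethyl member's by -10.5 kcal/mol; the gap, the trifluoromethyl member's barrier less the methyl member's, stays at +1.8 kcal/mol: no move, to the tenth. For the 436 pairs counted in this class, which 356 reactions make up, a barrier's move has a median size of 10.2 kcal/mol, a gap's move one of 0.6 kcal/mol, and eight of ten gaps move by no more than 1.1 kcal/mol; the order that is called at B3LYP/def2-SVP, in 280 pairs, stands at B3LYP-D3(BJ)/def2-SVP in 250, is turned round in none and is too close to call in 30; this pair is one of those counted. As for a further pair of this class, the gap at B3LYP-D3(BJ)/def2-SVP is estimated as the gap at B3LYP/def2-SVP, plus or minus 1.1 kcal/mol in eight cases of ten; the barriers themselves move at least twice as far: 10.2 kcal/mol in the median against 0.6 kcal/mol; none of these numbers says how accurate either level is. This pair's own move of the gap, 0.0 kcal/mol, lies within the 1.1 kcal/mol of eight in ten; the methyl member has the lower barrier at B3LYP/def2-SVP and at B3LYP-D3(BJ)/def2-SVP alike: the order holds.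

How often such an estimate holds was counted on some computed cases of the class; for further cases it may hold less often.

Oxidised sulfur needs a larger basis than def2-SVP. The barriers are better taken from ωB97M-V/def2-TZVP, which on the same geometries gives 19.2 kcal/mol for the methyl member and 22.4 kcal/mol for the trifluoromethyl member.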